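`[CoH:5]<-1(<-[CH2:4]=[CH:2]1CSc1nnc(s1)NC(Nc1cc(C(F)(F)F)c(cc1)Cl)=O)(<-[C-:3]#[O+])(<-[C-]#[O+])<-[C-]#[O+]`

Next to Co5 sit the hydride H5 and the side-on alkene C2-C4, and your question was where that hydride goes. The label C3 marks the carbon of one carbon monoxide ligand on the same metal, and it is worth following too. The alkene carbon C2 carries the tail, a methylene and thioether leading to a thiadiazole ring and a urea that ends in a benzene ring bearing chlorine and trifluoromethyl groups. Here is the step, with the labels you need: `[CoH:5]<-1(<-[CH2:4]=[CH:2]1CSc1nnc(s1)NC(Nc1cc(C(F)(F)F)c(cc1)Cl)=O)(<-[C-:3]#[O+])(<-[C-]#[O+])<-[C-]#[O+]>>[Co:5](<-[C-]#[O+])([CH2:4][CH2:2]CSc1nnc(s1)NC(=O)Nc1cc(C(F)(F)F)c(Cl)cc1)(<-[C-]#[O+])<-[C-:3]#[O+]`. The step is a hydride shift from cobalt to the inner carbon of a bound alkene. In the starting complex Co5 holds three carbon monoxide ligands, and on Co5, C3 starts opposite H5, and at the end it stands beside H5. At the start the alkene is already lined up with the bond from Co5 to H5. C2-H5 forms, and Co5-H5 and Co5-C2 pass into an agostic contact. OrbMol v2 (a neural network potential) supplied the energies and geometries; OrbMol v2 approximates ωB97M-V/def2-TZVPD, and a small network taught at that level on similar steps corrected both geometries and energies. The complex was treated as a singlet throughout, and one arrangement of the ligands was computed.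

The forecaster saw the structures, the type of step, the method and a remark on the start, but no number. The forecaster counted a filled electron shell on the metal at the start and an unsaturated alkyl at the end, which gave up the donation from the alkene but gained a strong metal-carbon bond at C4 and a new carbon-hydrogen bond at C2. It judged that an agostic contact from the chain, or weak help from the thioether sulfur if the chain folded, would win back some stability. It reasoned that a hydride on a carbonyl-rich cobalt was weakly held and quite acidic, and that the carbonyls limited back-donation and kept the metal-alkene bond modest. It took C3 as a further loosening influence on the metal-hydrogen bond, and it saw little reorganisation ahead, which led it to expect a very low barrier. It judged the urea-thiadiazole tail too far from the metal to matter much, apart from a mild electron-withdrawing pull from the sulfur-bearing methylene beside C2, and it expected little steric cost in the linear alkyl. It reasoned that the unsaturated product would offset much of the bond gain, leaving a moderately downhill step. It therefore expected an early saddle point, with Co5-H5 stretched only a little and C2-H5 still long.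

Gas-phase electronic energy is meant, measured from the starting form. The hydride crosses a barrier of 1.2 kcal/mol. The barrier rests on one starting conformer. The forecast of 4.0 kcal/mol for the barrier came out 2.8 kcal/mol too high. Counted from the start, the final form is 5.8 kcal/mol lower, and on end minus start the forecaster offered -6.0 kcal/mol, which is 0.2 kcal/mol too low. One barrier of the step, forward or back, lies near the method's error, and zero-point energy is missing from the electronic energies, and a hydrogen moves in this step.

Now follow H5 itself on its way from the cobalt to C2, and watch the atoms around it. C2-H5 is 1.65 Å in the transition state and 1.17 Å in the second minimum, and on C2-H5 at the transition state the forecaster gave 1.70 Å, which is 0.05 Å too long. Co5-H5 goes from 1.48 Å in the first minimum to 1.49 Å at the saddle and to 1.74 Å in the second minimum, and the guess for Co5-H5 in the transition structure, 1.53 Å, proved 0.04 Å too long. In the first minimum Co5-C2 is 2.22 Å, at the transition state 2.14 Å, in the second minimum 2.22 Å. At the transition state Co5-C4 is 2.08 Å, in the second minimum 1.97 Å, and C2-C4 goes from 1.36 Å in the first minimum to 1.40 Å in the transition structure and to 1.50 Å in the second minimum. The angle Co5-H5-C2 is 86° at the transition state, and the angle C4-Co5-H5 is 89° in the transition structure. The drawing leaves it out, but at the end H5 and C2 are still held by Co5, an agostic contact. Take one last note with you: no other reactive group of the molecule was tested. Just this one step of the cycle was computed.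

The drawing fixed which carbon ends on cobalt, and the calculation did not choose it.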